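`Br[c:8]1[cH:4][cH:2]o[cH:1]1.C[C:3]([N+](=O)[O-])=[CH2:5]`

Bromine sits on C8 of the ring in `Br[c:8]1[cH:4][cH:2]o[cH:1]1`, and C8 is bonded directly to C1, one of the two ring carbons attached to the ring oxygen. The other such carbon, C2, bears a hydrogen and is joined to C4. On the alkene, the methylene end C5 carries hydrogens alone, while C3 bears a methyl group and a second group.

What happens to these atoms in every member? The nitro member serves as the example: `Br[c:8]1[cH:4][cH:2]o[cH:1]1.C[C:3]([N+](=O)[O-])=[CH2:5]>>C[C@@:3]1([N+](=O)[O-])[C@@H:1]2O[C@@H:2]([CH:4]=[C:8]2Br)[CH2:5]1`. Two bonds form, C2-C5 and C1-C3, and the reacting atoms make a ring of six atoms at the transition state. The ring oxygen stays as a bridge between C1 and C2, and C4-C8 rises to a double bond, while C3-C5, C1-C8 and C2-C4 drop to single bonds.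

What differs from member to member? Only the second group on C3, and it stands directly on a carbon that takes a new bond. It is attached through nitrogen in `C=C(C)[N+](=O)[O-]`, through sulfur in `C=C(C)S(C)(=O)=O`, and through carbon in `C=C(C)C#N`, `C=C(C)C=O` and `C=C(C)C(C)=O`. Among those three, the cyano group has a triple bond to nitrogen. The formyl and acetyl groups share a carbon-oxygen double bond, and they differ by a hydrogen against a methyl group on that carbon.

What order should this group impose on the barriers? From the structures one would expect the electronic pull of the group to separate the members. The forecaster reasoned that the nitro group would give the lowest barrier as the strongest acceptor and a compact one. The forecaster expected that the small formyl group would come next through its full conjugation with the alkene. The forecaster reasoned that the extra methyl of the acetyl group would twist it slightly out of conjugation and raise the barrier a little. The forecaster reasoned that the methylsulfonyl group would withdraw mainly inductively and would give a higher barrier still through its size at the carbon bearing it. The forecaster judged that the cyano group would be the weakest activator and would give the highest barrier.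

How high are the barriers? Barriers are counted from the separated molecules; unless something else is named they are given in electronic energy, in the gas phase, at ωB97M-V/def2-TZVP//B3LYP-D3(BJ)/def2-SVP. Each member's transition state is the exo one; the endo paths are not compared here. The blind forecast that the barriers would rise in the order the nitro member, the formyl member, the acetyl member, the methylsulfonyl member and the cyano member does not hold: in rising order of the barrier in electronic energy above the separated molecules at ωB97M-V/def2-TZVP//B3LYP-D3(BJ)/def2-SVP in the gas phase: the methylsulfonyl member, 18.4 kcal/mol, and the nitro member, 19.0 kcal/mol, about the same; the acetyl member, 20.7 kcal/mol, and the cyano member, 21.0 kcal/mol, and the formyl member, 21.4 kcal/mol, about the same. The five members span a range of 3.0 kcal/mol between the lowest and the highest value of the barrier in electronic energy above the separated molecules at ωB97M-V/def2-TZVP//B3LYP-D3(BJ)/def2-SVP in the gas phase in the series.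

What does each reaction give back, from the relaxed reactants to the relaxed product? In rising order of the reaction energy in electronic energy between the separate, relaxed molecules of the two sides at ωB97M-V/def2-TZVP//B3LYP-D3(BJ)/def2-SVP in the gas phase: the methylsulfonyl member, -18.4 kcal/mol; the nitro member, -17.3 kcal/mol; the cyano member, -14.5 kcal/mol; the formyl member, -12.9 kcal/mol, and the acetyl member, -12.8 kcal/mol, about the same. Does the reaction energy go along with the barrier here? Among the five members, in every pair that differs in both, the lower barrier in electronic energy above the separated molecules at ωB97M-V/def2-TZVP//B3LYP-D3(BJ)/def2-SVP in the gas phase goes with the lower reaction energy between the separate, relaxed molecules of the two sides.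

The transition state comes next, beginning with the new bond at the methylene end. In the optimised structures one finds C2-C5 measuring 2.00 Å at the transition state of the methylsulfonyl member, C2-C5 measuring 1.96 Å at the transition state of the nitro member and C2-C5 measuring 1.94 Å at the transition state of the cyano member. The remaining two have C2-C5 measuring 1.92 Å at the transition state of the acetyl member and C2-C5 measuring 1.89 Å at the transition state of the formyl member. And the C2-C5 distance, does it go along with the barrier? Among the five members, in every pair that differs in both, the lower barrier in electronic energy above the separated molecules at ωB97M-V/def2-TZVP//B3LYP-D3(BJ)/def2-SVP in the gas phase goes with the longer C2-C5 distance at the transition state; in one further pair the barrier differs though that distance does not.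

Bond orders come next. By bond order is meant the Wiberg bond order in the IAO basis, at B3LYP-D3(BJ)/def2-SVP. The transition state is central in all five members. How do the two forming bonds share the change? C2-C5 stands at 59% of its change in bond order at the transition state of the formyl member, and C1-C3 stands at 25% of its change in bond order. At the transition state of the nitro member, C2-C5 is further along than C1-C3, and C2-C5 is further along than C1-C3 at the transition state of the cyano member. C2-C5 stands at 53% of its change in bond order at the transition state of the methylsulfonyl member, and C1-C3 stands at 38% of its change in bond order.

How evenly do the two forming bonds change across the five? In rising order of the synchronicity at the transition state: the formyl member, 0.60; the acetyl member, 0.66; the nitro member, 0.73, and the cyano member, 0.74, about the same; the methylsulfonyl member, 0.84.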